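Start with what is drawn. The azide `Fc1cccc([N:1]=[N+:9]=[N-:6])c1` has its aryl ring on N1, with a fluorine on that ring meta to the nitrogen. N9 is the middle nitrogen of the chain and N6 is the bare terminal nitrogen. The alkene `C[Se][CH:8]=[CH2:3]` has a methylseleno group on C8, and C3 is a plain methylene end. So each molecule brings one substituted end and one unsubstituted end, and two alignments are possible.

The first alignment is the substituted carbon at substituted nitrogen path: `Fc1cccc([N:1]=[N+:9]=[N-:6])c1.C[Se][CH:8]=[CH2:3]>>C[Se][C@@H:8]1[N:1](c2cccc(F)c2)[N:9]=[N:6][CH2:3]1`. Here N1-C8 forms and N6-C3 forms, giving `C[Se][C@H]1CN=NN1c1cccc(F)c1`, where the carbon with the selenium is bonded directly to the nitrogen with the aryl ring. The second alignment is the substituted carbon at terminal nitrogen path: `Fc1cccc([N:1]=[N+:9]=[N-:6])c1.C[Se][CH:8]=[CH2:3]>>C[Se][C@@H:8]1[N:6]=[N:9][N:1](c2cccc(F)c2)[CH2:3]1`. Here N1-C3 forms and N6-C8 forms, giving `C[Se][C@H:8]1[CH2:3][N:1](c2cccc(F)c2)[N:9]=[N:6]1`, where the carbon with the selenium is bonded to N6 and the aryl nitrogen is bonded to the methylene carbon. Each path makes two new bonds and closes a ring of five atoms. On both, N1-N9 drops to a single bond and C8-C3 drops to a single bond. The two paths share their starting structures and differ in which end meets which.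

The forecaster reasoned that N6 would be the electrophilic end of the azide, since the arene on N1 would draw density from that nitrogen. It reasoned that the selenium lone pair would polarize the alkene, with C3 as the nucleophilic end and C8 as the site that would tolerate positive character. The forecaster expected that the substituted carbon at substituted nitrogen path would have the lower barrier, since it would match C3 with N6 and C8 with N1. It judged that selenium would be a moderate donor, and it expected that this would limit the gap between the two barriers.

Here the level is ωB97M-V/def2-TZVP//B3LYP-D3(BJ)/def2-SVP in the gas phase, energies are told in electronic energy and a barrier is measured from the separated molecules, save where something else is named. As for the two barriers, the blind forecast that the substituted carbon at substituted nitrogen path would have the lower barrier holds: the barrier in electronic energy above the separated molecules at ωB97M-V/def2-TZVP//B3LYP-D3(BJ)/def2-SVP in the gas phase on the substituted carbon at terminal nitrogen path, 21.0 kcal/mol, is higher than that on the substituted carbon at substituted nitrogen path, 19.7 kcal/mol. The blind forecast of 3.5 kcal/mol for the gap by which the substituted carbon at substituted nitrogen path would lie below the other, both barriers taken in electronic energy above the separated molecules at ωB97M-V/def2-TZVP//B3LYP-D3(BJ)/def2-SVP in the gas phase, came out 2.2 kcal/mol too large. In the calculation the barrier in electronic energy above the separated molecules at ωB97M-V/def2-TZVP//B3LYP-D3(BJ)/def2-SVP in the gas phase of the substituted carbon at terminal nitrogen path lies 1.3 kcal/mol above that of the substituted carbon at substituted nitrogen path, and the substituted carbon at substituted nitrogen path is favoured over the substituted carbon at terminal nitrogen path, of the paths computed. For comparison, the barrier in electronic energy above the separated molecules at B3LYP-D3(BJ)/def2-SVP in the gas phase on the substituted carbon at terminal nitrogen path, 14.9 kcal/mol, is higher than that on the substituted carbon at substituted nitrogen path, 12.7 kcal/mol.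

Turning to the products of the two paths, the reaction energy in electronic energy between the separate, relaxed molecules of the two sides at ωB97M-V/def2-TZVP//B3LYP-D3(BJ)/def2-SVP in the gas phase on the substituted carbon at substituted nitrogen path, -31.9 kcal/mol, and that on the substituted carbon at terminal nitrogen path, -31.4 kcal/mol, are about the same.

Then the transition states themselves, each with the reacting atoms in a ring of five atoms. By bond order is meant the Wiberg bond order in the IAO basis, by charge the IAO charge, at B3LYP-D3(BJ)/def2-SVP. The transition state is early in both paths, and the two paths are about the same in the mean share of their change in bond order that the two forming bonds have made and the charge on N6, all at the transition state. Now take the first path bond by bond: N6-C3 is further along than N1-C8 at the transition state of the substituted carbon at substituted nitrogen path. On the other path, N1-C3 and N6-C8 are about equally far along at the transition state of the substituted carbon at terminal nitrogen path. Put into one number for each path, the synchronicity at the transition state of the substituted carbon at terminal nitrogen path, 0.99, is larger than that at the transition state of the substituted carbon at substituted nitrogen path, 0.77.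

One more atom to look at is N1, which carries the aryl ring. The charge on N1 at the transition state of the substituted carbon at terminal nitrogen path, -0.16 e, is more positive than that at the transition state of the substituted carbon at substituted nitrogen path, -0.21 e. Does the barrier go along with the charge on N1 at the transition state?

In this pair the lower barrier in electronic energy above the separated molecules at ωB97M-V/def2-TZVP//B3LYP-D3(BJ)/def2-SVP in the gas phase goes with the more negative charge on N1 at the transition state.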